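Look first at the groups around the reacting atoms in `CC(C)(C)CCN1CCc2c(cccc2Oc2ncc[c:9]c2N(C[CH:1]=[CH2:4])C(=O)Nc2ccc(OC(F)(F)F)cc2)C1>>CC(C)(C)CCN1CCc2c(cccc2Oc2ncc[c:9]3c2N(C(=O)Nc2ccc(OC(F)(F)F)cc2)C[CH:1][CH2:4]3)C1`. C9 is a pyridine ring carbon and carries the unpaired electron. Its ring neighbour bears a urea nitrogen, and the next ring carbon along bears an aryloxy group. The urea nitrogen also carries the allyl group, whose methylene is joined to C1. C1 is double bonded to the terminal methylene carbon, C4. The far side of the urea ends in a phenyl ring with a trifluoromethoxy group.

One bond forms, C4-C9, and C4-C1 drops to a single bond. The new ring holds C9, its neighbouring carbon, the urea nitrogen, the methylene, C1 and C4. In the product, C1 bears the unpaired electron.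

This is a six-membered ring closure by an aryl radical on an allyl group.

The forecaster reasoned that an aryl radical should be very reactive and form a strong new bond to carbon. The forecaster thought the short tether should hold C9 off the ideal line of attack on C4, and that the urea nitrogen would have to twist. The forecaster concluded that these costs would put the barrier above that of a plain aryl addition to an alkene. The forecaster judged that the transition state should be early. It expected a long forming C4-C9 bond, and that the tether should compress it slightly compared with an intermolecular case.

What does the geometry look like? The alkene comes out with C4-C1 at 1.32 Å at the path's reactant end. For the forming bond the calculation finds a C4-C9 distance of 2.32 Å at the saddle point, next to C4-C1 measuring 1.35 Å in the transition structure. The guess of 2.28 Å for C4-C9 is 0.04 Å shorter than the calculated value. The new ring closes with a C4-C9 separation of 1.51 Å at the path's end and C4-C1 measuring 1.49 Å at the end of the path.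

Now the energies. Numbers mean gas-phase electronic energy, measured from the minimum on the reactant side. The origin of energies and coordinates is a neural network potential named OrbMol v2. The closure needs a barrier of 4.8 kcal/mol. The blind forecast of 9.0 kcal/mol for the barrier lies 4.2 kcal/mol over the calculated value. How does the step come out overall? The calculation reports a -37.8 kcal/mol reaction energy between the minima at either end. The barrier is that of a single starting conformer. The potential approximates ωB97M-V with def2-TZVPD.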